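The reaction as drawn is `F/[C:6](=[CH:9]/[CH:7]=[CH:4]\[CH:2]=[CH2:11])[CH2:10]c1ccccc1>>F[C:6](/[CH:9]=[CH:7]\[CH:4]=[CH:2]/[CH3:11])=[CH:10]/c1ccccc1`. A phenyl ring sits on C10, which carries two hydrogens, H10 among them, and C10 is joined to C6, the carbon that bears the fluorine. From C6 a chain runs through C9, C7, C4 and C2 to C11, a methylene end. In the reactant, double bonds are drawn at C6-C9, C7-C4 and C2-C11.

What has to change between the two sides? H10 leaves C10 and ends up on C11: H10-C10 breaks and H10-C11 forms. C10-C6 rises to a double bond, C9-C7 rises to a double bond, and C4-C2 rises to a double bond. C6-C9 drops to a single bond, C7-C4 drops to a single bond, and C2-C11 drops to a single bond. The fluorine stays on C6 and the phenyl ring stays on C10. As drawn, from left to right, this step is a [1,7]-sigmatropic hydrogen shift.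

Where does the saddle point of this step come from? It was optimised at B3LYP-D3(BJ)/def2-SVP in gas phase, as were the minima on both sides, and every other level here is a single point on those geometries. How high is the barrier at that level, what do the other levels give for the same saddle point, and how far does each stand from the first number? Energies are given in electronic energy at B3LYP-D3(BJ)/def2-SVP in the gas phase, unless something else is named, and a barrier is counted from the reactant at its lowest located minimum. For this hydrogen shift, the geometry's own level has a barrier in electronic energy above the reactant at its lowest located minimum at B3LYP-D3(BJ)/def2-SVP in the gas phase that comes to 20.8 kcal/mol.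

What do the single points give? The first of them brings a barrier in electronic energy above the reactant at its lowest located minimum at B3LYP/6-31G(d)//B3LYP-D3(BJ)/def2-SVP in the gas phase that comes to 27.7 kcal/mol. The second brings a barrier in electronic energy above the reactant at its lowest located minimum at M06-2X/6-31G(d)//B3LYP-D3(BJ)/def2-SVP in the gas phase that comes to 24.3 kcal/mol. The third brings a barrier in electronic energy above the reactant at its lowest located minimum at PBE0-D3(BJ)/def2-SVP//B3LYP-D3(BJ)/def2-SVP in the gas phase that comes to 19.1 kcal/mol. The remaining two levels differ in basis set alone. One of them yields a barrier in electronic energy above the reactant at its lowest located minimum at ωB97X-D/6-311+G(d,p)//B3LYP-D3(BJ)/def2-SVP in the gas phase that comes to 24.2 kcal/mol. The other yields a barrier in electronic energy above the reactant at its lowest located minimum at ωB97X-D/def2-TZVP//B3LYP-D3(BJ)/def2-SVP in the gas phase that comes to 25.4 kcal/mol.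

What separates the two sides in energy at the same six levels? The opening figure is a reaction energy in electronic energy between the separate, relaxed molecules of the two sides at B3LYP-D3(BJ)/def2-SVP in the gas phase that comes to -2.9 kcal/mol. Then come a reaction energy in electronic energy between the separate, relaxed molecules of the two sides at B3LYP/6-31G(d)//B3LYP-D3(BJ)/def2-SVP in the gas phase that comes to -4.1 kcal/mol and a reaction energy in electronic energy between the separate, relaxed molecules of the two sides at M06-2X/6-31G(d)//B3LYP-D3(BJ)/def2-SVP in the gas phase that comes to -2.8 kcal/mol. Next stand a reaction energy in electronic energy between the separate, relaxed molecules of the two sides at PBE0-D3(BJ)/def2-SVP//B3LYP-D3(BJ)/def2-SVP in the gas phase that comes to -2.9 kcal/mol and a reaction energy in electronic energy between the separate, relaxed molecules of the two sides at ωB97X-D/6-311+G(d,p)//B3LYP-D3(BJ)/def2-SVP in the gas phase that comes to -0.4 kcal/mol. The series closes with a reaction energy in electronic energy between the separate, relaxed molecules of the two sides at ωB97X-D/def2-TZVP//B3LYP-D3(BJ)/def2-SVP in the gas phase that comes to -0.3 kcal/mol.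

How far does each barrier stand from the one at the geometry's own level? For the first single point, in electronic energy in the gas phase, the change from B3LYP-D3(BJ)/def2-SVP to B3LYP/6-31G(d)//B3LYP-D3(BJ)/def2-SVP raises the barrier, counted from the reactant at its lowest located minimum, by 6.9 kcal/mol. For the second, in electronic energy in the gas phase, the change from B3LYP-D3(BJ)/def2-SVP to M06-2X/6-31G(d)//B3LYP-D3(BJ)/def2-SVP raises the barrier, counted from the reactant at its lowest located minimum, by 3.6 kcal/mol. Turning to the third, in electronic energy in the gas phase, the change from B3LYP-D3(BJ)/def2-SVP to PBE0-D3(BJ)/def2-SVP//B3LYP-D3(BJ)/def2-SVP lowers the barrier, counted from the reactant at its lowest located minimum, by 1.7 kcal/mol. For the fourth, in electronic energy in the gas phase, the change from B3LYP-D3(BJ)/def2-SVP to ωB97X-D/6-311+G(d,p)//B3LYP-D3(BJ)/def2-SVP raises the barrier, counted from the reactant at its lowest located minimum, by 3.4 kcal/mol. And for the fifth, in electronic energy in the gas phase, the change from B3LYP-D3(BJ)/def2-SVP to ωB97X-D/def2-TZVP//B3LYP-D3(BJ)/def2-SVP raises the barrier, counted from the reactant at its lowest located minimum, by 4.6 kcal/mol.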